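In `C[C@@H:5]1[CH:4]=[C:8](c2ccc(F)cc2)[CH2:1][N:6]=[N:3]1>>C/[CH:5]=[CH:4]\[C:8](c1ccc(F)cc1)=[CH2:1].[N:6]#[N:3]`, C5-N3 and C1-N6 have to break, and no bond has to form between atoms that stand apart in the reactant. The reactant is a single six-membered ring with two adjacent nitrogen atoms joined by a double bond and, on the opposite side of the ring, a carbon-carbon double bond. C5, the ring carbon beside N3, carries a methyl group and one hydrogen and is a stereogenic centre. C1, the ring carbon beside N6, is a methylene carbon with two hydrogens. Of the two alkene carbons, C4 carries one hydrogen and C8 carries a para-fluorophenyl group. As the ring opens, N3 and N6 leave as a molecule of dinitrogen, and N6-N3 rises to a triple bond. The four ring carbons stay behind as an open-chain diene: C5-C4 rises to a double bond, C8-C1 rises to a double bond, and C4-C8 drops to a single bond. C1 is now a terminal methylene end, and the stereogenic centre at C5 has given way to a double bond drawn with the methyl group and C8 cis.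

48 reactions that we have computed ourselves make up a card (the numbers of one class's reactions, counted together) of this reaction's class: each is, as drawn, a retro-Diels-Alder loss of dinitrogen from a 3,6-dihydropyridazine to a diene; without exception they start from a 3,6-dihydropyridazine with groups beside nitrogen and on the double bond; of each the card counts the path that forms the new stereogenic double bond in the (Z) form. Measured from the minimum at the reactant end of the path, every barrier here is an electronic energy at ωB97M-V/def2-TZVP//B3LYP-D3(BJ)/def2-SVP in the gas phase. With 14.0 kcal/mol as their median, eight of ten of the card's barriers fall between 11.0 kcal/mol and 16.7 kcal/mol. How far the median of the others carries as an estimate, the members show: left out in turn and given it, they are missed by 2.1 kcal/mol on the mean; for 40% of them it lies within two kcal/mol. Made without this reaction, the estimate is 14.0 kcal/mol. This reaction's calculated barrier is 16.7 kcal/mol. The range of eight in ten of the card's barriers has this one at its upper edge, within 0.1 kcal/mol of that end. At 2.7 kcal/mol too low, the estimate's miss is larger than the card's mean error of 2.1 kcal/mol. Of the two breaking bonds the card counts, in each reaction, the shorter and the longer; at the saddle point, the shorter breaking bond (C5-N3 here) spans 1.71 Å to 1.84 Å over the card's middle eight tenths, is estimated at 1.80 Å and calculated at 1.84 Å; the longer breaking bond (C1-N6 here) spans 1.85 Å to 1.97 Å over the card's middle eight tenths, is estimated at 1.88 Å and calculated at 1.88 Å.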